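How high is the barrier of the step below, and how does its number move with the kind of energy and the level of theory?

The reaction as drawn is `C1CCC([C:10]([CH:5]=[C:3]=[O:9])=[O:8])C1.C[C:6]#[C:1]C>>C[c:6]1[o:8][c:10](C2CCCC2)[cH:5][c:3](=[O:9])[c:1]1C`. In `[O:9]=[C:3]=[CH:5][C:10](=[O:8])C1CCCC1`, C3 is the central carbon of the ketene unit and carries O9; its neighbour C5 bears one hydrogen and joins the carbonyl carbon C10, which holds O8 and the cyclopentyl ring. In `C[C:6]#[C:1]C`, C1 and C6 are joined by the triple bond, and each carries a methyl group. Two bonds form, O8-C6 and C3-C1. C10-C5 rises to a double bond, while O8-C10 and C5-C3 drop to single bonds and C1-C6 drops to a double bond. The product holds a six-membered ring with one ring oxygen.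

As drawn, from left to right, this step is a [4+2] cycloaddition of an alpha-oxoketene with an alkyne to a 4H-pyran-4-one.

From the structures one would expect the alkyne to attack the ketene carbon C3. The forecaster reasoned that the two methyl groups should help that attack. The forecaster judged that an alkyne should be a poorer partner than an alkene because its linear unit would have to distort more. The barrier should then depend on that help and on that cost. The forecaster reasoned that two pi bonds would be traded for two sigma bonds. It thought that the lone pair on the ring oxygen would feed the carbonyl and stabilise the product. The reaction should therefore release energy.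

What follows is electronic energy at ωB97M-V/def2-TZVP on geometries from B3LYP-D3(BJ)/def2-SVP in the gas phase wherever nothing else is named, with each barrier counted from the complex of the two partners. The calculation gives the saddle point a 27.2 kcal/mol barrier in electronic energy above the complex of the two partners at ωB97M-V/def2-TZVP//B3LYP-D3(BJ)/def2-SVP in the gas phase. The blind forecast of 24.0 kcal/mol for the barrier in electronic energy above the complex of the two partners at ωB97M-V/def2-TZVP//B3LYP-D3(BJ)/def2-SVP in the gas phase came out 3.2 kcal/mol too low.

Zero-point energy comes next, and the saddle point then has a 27.7 kcal/mol barrier in electronic energy with zero-point energy above the complex of the two partners at ωB97M-V/def2-TZVP//B3LYP-D3(BJ)/def2-SVP in the gas phase. Going from electronic energy to electronic energy with zero-point energy at B3LYP-D3(BJ)/def2-SVP in the gas phase moves the barrier, counted from the complex of the two partners, by 0.5 kcal/mol, which counts as about the same. Enthalpy yields a 26.4 kcal/mol barrier in enthalpy above the complex of the two partners at ωB97M-V/def2-TZVP//B3LYP-D3(BJ)/def2-SVP in the gas phase. Going from electronic energy to enthalpy at B3LYP-D3(BJ)/def2-SVP in the gas phase moves the barrier, counted from the complex of the two partners, by 0.8 kcal/mol, which counts as about the same. Harmonic free energy yields a 30.6 kcal/mol barrier in free energy (harmonic, 1 atm) above the complex of the two partners at ωB97M-V/def2-TZVP//B3LYP-D3(BJ)/def2-SVP in the gas phase. Going from electronic energy to free energy (harmonic, 1 atm) at B3LYP-D3(BJ)/def2-SVP in the gas phase raises the barrier, counted from the complex of the two partners, by 3.4 kcal/mol. With the low modes treated after Grimme, the saddle point has a 29.4 kcal/mol barrier in free energy (low modes after Grimme, 1 atm) above the complex of the two partners at ωB97M-V/def2-TZVP//B3LYP-D3(BJ)/def2-SVP in the gas phase. Going from electronic energy to free energy (low modes after Grimme, 1 atm) at B3LYP-D3(BJ)/def2-SVP in the gas phase raises the barrier, counted from the complex of the two partners, by 2.2 kcal/mol.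

A standard state fixes the pressure or the concentration to which the free energy of each species is referred, and for a dissolved species that is a concentration. On the molar standard state, harmonic modes give a 30.6 kcal/mol barrier in free energy (harmonic, 1 M) above the complex of the two partners at ωB97M-V/def2-TZVP//B3LYP-D3(BJ)/def2-SVP in the gas phase. The low modes after Grimme give a 29.4 kcal/mol barrier in free energy (low modes after Grimme, 1 M) above the complex of the two partners at ωB97M-V/def2-TZVP//B3LYP-D3(BJ)/def2-SVP in the gas phase.

The level of theory is the remaining variable. With the saddle point and the minima on both sides kept as optimised at B3LYP-D3(BJ)/def2-SVP, the barrier in electronic energy above the complex of the two partners in the gas phase comes to 20.6 kcal/mol at B3LYP-D3(BJ)/def2-SVP, 19.3 kcal/mol at B3LYP-D3(BJ)/6-31G(d), 27.8 kcal/mol at M06-2X/6-311+G(d,p), 25.6 kcal/mol at ωB97X-D/def2-SVP and 27.2 kcal/mol at ωB97M-V/def2-TZVP. Each of the other levels can also be held against the level of the geometries. Set against B3LYP-D3(BJ)/def2-SVP, B3LYP-D3(BJ)/6-31G(d)//B3LYP-D3(BJ)/def2-SVP lowers the barrier, counted from the complex of the two partners, by 1.3 kcal/mol, both in electronic energy in the gas phase. Set against B3LYP-D3(BJ)/def2-SVP, M06-2X/6-311+G(d,p)//B3LYP-D3(BJ)/def2-SVP raises the barrier, counted from the complex of the two partners, by 7.2 kcal/mol, both in electronic energy in the gas phase. Set against B3LYP-D3(BJ)/def2-SVP, ωB97X-D/def2-SVP//B3LYP-D3(BJ)/def2-SVP raises the barrier, counted from the complex of the two partners, by 5.0 kcal/mol, both in electronic energy in the gas phase.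

The step ends with a -54.4 kcal/mol reaction energy in electronic energy between the minima at the two ends of the path at B3LYP-D3(BJ)/def2-SVP in the gas phase. It also shows a -50.7 kcal/mol reaction energy in electronic energy between the minima at the two ends of the path at ωB97M-V/def2-TZVP//B3LYP-D3(BJ)/def2-SVP in the gas phase. The blind forecast of -55.0 kcal/mol for the reaction energy in electronic energy between the minima at the two ends of the path at ωB97M-V/def2-TZVP//B3LYP-D3(BJ)/def2-SVP in the gas phase came out 4.3 kcal/mol too low.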